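The reaction `CCC[C:3]1=[CH:1]CCC[C@H:5]1[N:2]=[N+:4]=[N-:9]>>CCC[C:3]1=[CH:5]CCC[C@@H:1]1[N:9]=[N+:4]=[N-:2]` requires one new bond, N9-C1, and the loss of one old bond, N2-C5. In the reactant the azide chain N2, N4, N9 is attached through N2 to the ring carbon C5, C3 carries the propyl group, and C3 is double-bonded to C1. The terminal nitrogen N9 ends up on C1, and N2 becomes the terminal nitrogen of the product. In the same step C3-C1 drops to a single bond and C5-C3 rises to a double bond. The step drawn here, read from left to right, is a [3,3]-sigmatropic shift of an allylic azide (Winstein rearrangement). The two sides of this step are mirror images of one molecule, which a drawing without stereo marks does not show: the step is degenerate.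

How high is the saddle point that joins the two sides? How far does that number move from one kind of energy to the next? Where does the path end relative to its start?

For the height of the saddle point, the level is ωB97M-V/def2-TZVP//B3LYP-D3(BJ)/def2-SVP in the gas phase and the energies are given in electronic energy, unless something else is named; a barrier is counted from the reactant at its lowest located minimum. In the calculation, the step has a barrier of 26.5 kcal/mol in electronic energy above the reactant at its lowest located minimum at ωB97M-V/def2-TZVP//B3LYP-D3(BJ)/def2-SVP in the gas phase. Zero-point energy comes next, and the computed step then has a barrier of 25.1 kcal/mol in electronic energy with zero-point energy above the reactant at its lowest located minimum at ωB97M-V/def2-TZVP//B3LYP-D3(BJ)/def2-SVP in the gas phase. Going from electronic energy to electronic energy with zero-point energy at B3LYP-D3(BJ)/def2-SVP in the gas phase lowers the barrier, counted from the reactant at its lowest located minimum, by 1.4 kcal/mol. Enthalpy is the following kind, with a barrier of 24.8 kcal/mol in enthalpy above the reactant at its lowest located minimum at ωB97M-V/def2-TZVP//B3LYP-D3(BJ)/def2-SVP in the gas phase. Going from electronic energy to enthalpy at B3LYP-D3(BJ)/def2-SVP in the gas phase lowers the barrier, counted from the reactant at its lowest located minimum, by 1.7 kcal/mol. Harmonic free energy gives a barrier of 25.8 kcal/mol in free energy (harmonic, 1 atm) above the reactant at its lowest located minimum at ωB97M-V/def2-TZVP//B3LYP-D3(BJ)/def2-SVP in the gas phase. Going from electronic energy to free energy (harmonic, 1 atm) at B3LYP-D3(BJ)/def2-SVP in the gas phase moves the barrier, counted from the reactant at its lowest located minimum, by 0.7 kcal/mol, which counts as about the same.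

The treatment of low modes after Grimme gives each vibration an entropy between that of a harmonic oscillator and that of a free rotor, closer to the rotor the softer the vibration, while zero-point energy and enthalpy stay harmonic. This treatment gives a barrier of 25.5 kcal/mol in free energy (low modes after Grimme, 1 atm) above the reactant at its lowest located minimum at ωB97M-V/def2-TZVP//B3LYP-D3(BJ)/def2-SVP in the gas phase. Going from electronic energy to free energy (low modes after Grimme, 1 atm) at B3LYP-D3(BJ)/def2-SVP in the gas phase moves the barrier, counted from the reactant at its lowest located minimum, by 1.0 kcal/mol, which counts as about the same. The standard state is the remaining variation. The harmonic treatment then gives a barrier of 25.8 kcal/mol in free energy (harmonic, 1 M) above the reactant at its lowest located minimum at ωB97M-V/def2-TZVP//B3LYP-D3(BJ)/def2-SVP in the gas phase, and the treatment after Grimme gives a barrier of 25.5 kcal/mol in free energy (low modes after Grimme, 1 M) above the reactant at its lowest located minimum at ωB97M-V/def2-TZVP//B3LYP-D3(BJ)/def2-SVP in the gas phase.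

The path shows a reaction energy of -0.9 kcal/mol in electronic energy between the minima at the two ends of the path at B3LYP-D3(BJ)/def2-SVP in the gas phase. The step ends with a reaction energy of -0.7 kcal/mol in electronic energy between the minima at the two ends of the path at ωB97M-V/def2-TZVP//B3LYP-D3(BJ)/def2-SVP in the gas phase.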